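`COC(=O)C[NH2+:1][BH3-:4].FC[CH:8]=[O:5]`

Bonds to make: H1-O5 and H4-C8. Bonds to break: H1-N1 and B4-H4. Those four stand in the reaction as drawn: `COC(=O)C[NH2+:1][BH3-:4].FC[CH:8]=[O:5]>>COC(=O)C[NH:1][BH2:4].FC[CH2:8][OH:5]`. As drawn, from left to right, this step is a transfer of two hydrogens from an amine borane to a carbonyl group.

Reading the left side. In `[BH3-:4][NH2+:1]CC(=O)OC`, N1 carries H1, one other hydrogen, a methylene group and B4, and it bears the formal plus charge. B4 bears the formal minus charge and holds H4 and two other hydrogens. The methylene group links N1 to the ester group. In `[O:5]=[CH:8]CF`, C8 is doubly bonded to O5 and also holds one hydrogen and a fluoromethyl group.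

Reading the right side. In `[BH2:4][NH:1]CC(=O)OC`, N1 and B4 have each lost one hydrogen and the formal charges are gone. In `[OH:5][CH2:8]CF`, O5 holds the former H1 and C8 holds the former H4, and C8-O5 drops to a single bond. So H1 goes from N1 to O5, and H4 goes from B4 to C8. N1 is bonded to B4 and C8 to O5, so the two hydrogens start on bonded atoms and end on bonded atoms. The ester group and the fluorine appear unchanged on both sides of the arrow.

Open for now: how high the barrier stands, and where on the path the transition state lies. Each gets its own question further down.

For later me, the conventions go down ahead of any numbers. The setting, unless another is named: electronic energy, B3LYP-D3(BJ)/def2-SVP, the gas phase, with a barrier measured from the complex of the two partners. By bond order is meant the Wiberg bond order in the IAO basis. The path has a single stage.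

The bonds to look at are H1-O5, H4-C8, H1-N1 and B4-H4. 25% into the stretch of the path in which the bonds change, the electronic energy at B3LYP-D3(BJ)/def2-SVP in the gas phase stands at 8.0 kcal/mol above the complex of the two partners; H1-O5 is 1.58 Å long (bond order 0.14), H4-C8 is 1.65 Å long (0.20), H1-N1 is 1.06 Å long (0.74), B4-H4 is 1.27 Å long (0.73).

How high is the top of the climb? The climb comes out as a barrier of 9.6 kcal/mol above the complex of the two partners, in electronic energy at B3LYP-D3(BJ)/def2-SVP in the gas phase. Beside it stands a barrier of 13.2 kcal/mol above the complex of the two partners, in electronic energy at ωB97M-V/def2-TZVP//B3LYP-D3(BJ)/def2-SVP in the gas phase.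

Where does the transition state lie? The transition state comes at 41% of the stretch of the path in which the bonds change.

And how far have H1-O5, H4-C8, H1-N1 and B4-H4 changed in bond order there? At the transition state the four forming and breaking bonds stand, on average, at 36% of their change in bond order; under 40% counts as early and over 60% as late, so it is early; the per cent of the stretch measures something else, the place on the way.

Next look: H1 at O5 and H4 at C8, and the same two hydrogens against N1 and B4. 73% into the stretch of the path in which the bonds change, the electronic energy at B3LYP-D3(BJ)/def2-SVP in the gas phase stands at 6.6 kcal/mol below the complex of the two partners; H1-O5 is 0.98 Å long (bond order 0.74), H4-C8 is 1.12 Å long (0.81), H1-N1 is 1.66 Å long (0.13), B4-H4 is 1.71 Å long (0.12). The point at 73% of that stretch is not the path's end: its energy stands 10.4 kcal/mol above the minimum at the product end of the path. The calculation gives a reaction energy that comes to -17.0 kcal/mol between the minima at the two ends of the path, in electronic energy at B3LYP-D3(BJ)/def2-SVP in the gas phase.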